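The forecaster's first thought concerned the electrophile in this drawing: `c1cc(ccc1/[NH+:8]=[CH:6]/c1cc2[C@H](C)[C@H](Oc2cc1)c1ccc(O)cc1)OC.c1[cH:9][c:3](C)[nH:4]c1.c1ccc(cc1)OP(=O)([O-])Oc1ccccc1>>O1c2c([C@@H]([C@H]1c1ccc(cc1)O)C)cc(cc2)[C@H:6]([NH:8]c1ccc(OC)cc1)[C@H:9]1[C:3](C)=[NH+:4]C=C1.c1cccc(c1)OP([O-])(=O)Oc1ccccc1`. In kind, the step is an addition of an indole or pyrrole to an iminium ion, with a phosphate beside both.

The forecaster judged the electrophile to be only moderately reactive. The forecaster reasoned that the ether oxygen of the dihydrobenzofuran ring and the methoxyphenyl group on N8 would stabilise the cation. It expected tight binding of the phosphate to the N8 proton to lower the electrophilicity further. Against that, the forecaster argued that the pyrrole would have to give up its aromatic character and that attack at C9 would be somewhat less favourable than attack at an alpha position. It expected the methyl group on C3 to help, and it expected the phosphate to organise both partners through the proton on N4. The forecaster reasoned that the step would probably be uphill. It expected a fairly advanced transition state that would stop short of the look of the product. The forecaster inferred a C6-C9 distance from that picture; it inferred a barrier from the balance of these costs and aids.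

The drawing itself can be read plainly. In the reactants C6 carries a double bond to the protonated N8, and C9 is a ring carbon of the pyrrole beside C3, the carbon that bears the methyl group. In the product C6-C9 is a new bond, N8-C6 turns into a single bond, C9-C3 drops to a single bond, and C3-N4 becomes a double bond. The diphenyl phosphate stands unchanged on both sides.

The coordinates and energies stem from a neural network potential, OrbMol v2. Barriers count from the path's first minimum, as gas-phase electronic energy, except where stated; at the reactant end the molecules lie together as one complex. The step faces an 18.1 kcal/mol barrier. The blind forecast of 13.0 kcal/mol for the barrier lay 5.1 kcal/mol too low. The step also carries a reaction energy that comes to 16.5 kcal/mol between the two end minima, where the products stay together as an ion pair. One starting conformer lies behind the barrier.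

The structure of the saddle point comes next. GFN2-xTB gave the bond orders, of Wiberg's kind. The calculation finds C6-C9 with a bond order of 0.58 at the saddle point, beside N8-C6 with a bond order of 1.21. Around C3 the ring has C9-C3 with a bond order of 1.15 and C3-N4 with a bond order of 1.48.

Distances complete the case. The product side has a C6-C9 separation of 1.62 Å at the end of the path. The optimised saddle point has C6-C9 measuring 1.82 Å in the transition structure. The forecast of 2.10 Å for C6-C9 was 0.28 Å too long. The potential mimics ωB97M-V with def2-TZVPD. The energy of the saddle point was raised by four tenths of a kcal/mol, to agree with DFT on steps of this kind.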